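In `[N:1]#[C:4][O:2][CH2:5]/[CH:8]=[CH:3]/C1OCCO1` the cyanate group hangs on the methylene carbon C5 through O2, and its far end is the nitrogen N1. C5 is bonded to C8, and C8 is double-bonded to C3, which carries a five-membered acetal ring with two oxygens. In the product `[CH2:5]=[CH:8][C@H:3]([N:1]=[C:4]=[O:2])C1OCCO1` the nitrogen sits on C3 and the chain ends in a vinyl group.

Which bonds must change? N1-C3 forms and O2-C5 breaks. C5-C8 rises to a double bond and C8-C3 drops to a single bond, while N1-C4 drops from a triple to a double bond and C4-O2 rises to a double bond. The reacting atoms form a ring of six atoms at the transition state.

How high should the climb be? The forecaster reasoned that the cyanate group is a high-energy arrangement, so that the saddle point would come soon along the path. It also reasoned, mistakenly, that the oxygen lone pairs of the acetal would support positive character developing at C3; in fact a saturated carbon lies between those oxygens and C3 and blocks conjugation. A climb that can be made near room temperature was expected. For the reaction energy, the forecaster thought that the isocyanate should be the much better bonded arrangement, and that trading an internal alkene for a terminal one would take a little of that release back.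

Every energy needs a convention: unless something else is named, an energy here is an electronic energy at ωB97M-V/def2-TZVP on geometries from B3LYP-D3(BJ)/def2-SVP in the gas phase, and a barrier is counted from the reactant at its lowest located minimum. For this saddle point the calculation finds a 19.0 kcal/mol barrier in electronic energy above the reactant at its lowest located minimum at ωB97M-V/def2-TZVP//B3LYP-D3(BJ)/def2-SVP in the gas phase. On the height, the blind forecast of 20.0 kcal/mol for the barrier in electronic energy above the reactant at its lowest located minimum at ωB97M-V/def2-TZVP//B3LYP-D3(BJ)/def2-SVP in the gas phase lies 1.0 kcal/mol over the calculated value and counts as a hit. The blind forecast of -23.0 kcal/mol for the reaction energy in electronic energy between the separate, relaxed molecules of the two sides at ωB97M-V/def2-TZVP//B3LYP-D3(BJ)/def2-SVP in the gas phase lies 4.9 kcal/mol over the calculated value.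

What does the kind of energy do to this number? With vibrations included, going from electronic energy to electronic energy with zero-point energy at B3LYP-D3(BJ)/def2-SVP in the gas phase lowers the barrier, counted from the reactant at its lowest located minimum, by 1.3 kcal/mol. As for the enthalpy, going from electronic energy to enthalpy at B3LYP-D3(BJ)/def2-SVP in the gas phase lowers the barrier, counted from the reactant at its lowest located minimum, by 1.7 kcal/mol. Adding the entropy term leads to a 19.3 kcal/mol barrier in free energy (harmonic, 1 atm) above the reactant at its lowest located minimum at ωB97M-V/def2-TZVP//B3LYP-D3(BJ)/def2-SVP in the gas phase.

In the treatment of low modes after Grimme, each vibration's entropy lies between that of a harmonic oscillator and that of a free rotor, the closer to the rotor the softer the vibration, while zero-point energy and enthalpy stay harmonic. Treated this way, the step has an 18.5 kcal/mol barrier in free energy (low modes after Grimme, 1 atm) above the reactant at its lowest located minimum at ωB97M-V/def2-TZVP//B3LYP-D3(BJ)/def2-SVP in the gas phase. At the other standard state the computed value is an 18.5 kcal/mol barrier in free energy (low modes after Grimme, 1 M) above the reactant at its lowest located minimum at ωB97M-V/def2-TZVP//B3LYP-D3(BJ)/def2-SVP in the gas phase.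

What do other levels give on the same geometries? Side by side, the barrier in electronic energy above the reactant at its lowest located minimum in the gas phase, always with the saddle point and the minima on both sides as optimised at B3LYP-D3(BJ)/def2-SVP, comes to 14.2 kcal/mol at B3LYP-D3(BJ)/def2-SVP, 15.6 kcal/mol at B3LYP/6-31G(d), 16.3 kcal/mol at PBE0-D3(BJ)/def2-TZVP and 19.0 kcal/mol at ωB97M-V/def2-TZVP.

And a surrounding medium? For the polar one, going from the gas phase to the SMD (solvation model based on density) continuum model of acetonitrile at B3LYP-D3(BJ)/def2-SVP, in electronic energy, moves the barrier, counted from the reactant at its lowest located minimum, by 0.7 kcal/mol, which counts as about the same. For the other, going from the gas phase to the SMD (solvation model based on density) continuum model of toluene at B3LYP-D3(BJ)/def2-SVP, in electronic energy, moves the barrier, counted from the reactant at its lowest located minimum, by 0.5 kcal/mol, which counts as about the same.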